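`N#Cc1ccc([C@@:1]2(C(F)(F)F)[CH2:3][C:4](=O)[O:8]2)cc1`

Which bonds change when this lactone gives up carbon dioxide, and how far and which way is the barrier of the step corrected?

C1 of `N#Cc1ccc([C@@:1]2(C(F)(F)F)[CH2:3][C:4](=O)[O:8]2)cc1` bears a trifluoromethyl group and a phenyl ring with a cyano group para to C1, and its two remaining bonds go to C3 and O8; C3 is a methylene carbon, and C4, next to it, bears a carbonyl oxygen and is bonded to O8. The right-hand side of the step as drawn holds `N#Cc1ccc([C:1](C(F)(F)F)=[CH2:3])cc1` and `O=[C:4]=[O:8]`. The step drawn here, read from left to right, is a loss of carbon dioxide from a beta-lactone ([2+2] cycloreversion to an alkene).

The ring of the reactant has four atoms, which run C1, C3, C4, O8 around it. C1 is a quaternary carbon with four different neighbours: C3, O8, the trifluoromethyl carbon and a carbon of the aryl ring. The drawn structure gives it a defined configuration as a stereocentre. C3 bears two hydrogens. C4 has a double bond to its unlabelled oxygen and single bonds to C3 and O8. O8 is the ring oxygen of the ester group, bonded to C4 and C1. The molecule carries no formal charge.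

Two bonds of the ring break, C3-C4 and C1-O8, and these two share no atom. The cyano group, the trifluoromethyl group and the aryl ring hold no bond that changes, and neither do the two hydrogens on C3. One molecule stands on the left of the step and two on the right. C3-C1 rises to a double bond in the alkene, where C1 bears the aryl ring and the trifluoromethyl group and C3 bears its two hydrogens. O8-C4 rises to a double bond in carbon dioxide, where C4 bears O8 and the former carbonyl oxygen.

B3LYP-D3(BJ)/def2-SVP, gas phase, for energies, geometries and harmonic frequencies alike; in this class one molecule passes through the saddle point, and both barriers count from the reactant at its lowest located minimum. The energy that vibrations keep at absolute zero, the zero-point energy, differs between starting point and saddle point: that difference is added. A correction of -2.2 kcal/mol leads from 39.2 kcal/mol in electronic energy to 37.0 kcal/mol with zero-point energy. Four in five of 170 counted reactions of the class show a correction from -2.8 kcal/mol to -2.0 kcal/mol, median -2.4 kcal/mol. Taking 2.4 kcal/mol off the electronic barrier of each of these reactions gave the one with zero-point energy to within 0.4 kcal/mol in at least four cases in five: the margin to keep. What the median correction gives here, 36.8 kcal/mol, misses the computed 37.0 kcal/mol by 0.2 kcal/mol: inside the margin. On the same geometries the more reliable ωB97M-V/def2-TZVP gives this step an electronic barrier of 47.3 kcal/mol.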